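`CC(C)[C:1](C)=[C:3]=O.[CH2:9]=[O:7]>>CC(C)[C@@:1]1(C)[C:3](=O)[O:7][CH2:9]1`

`C[C:1](Cl)=[C:3]=O.[CH2:9]=[O:7]>>C[C@@:1]1(Cl)[C:3](=O)[O:7][CH2:9]1`

The two reactions shown share their class: either one, taken from left to right as drawn, is a [2+2] cycloaddition of a ketene with a carbonyl compound to a beta-lactone.

The one change: the isopropyl member has an isopropyl group on C1 where the chloro member has a chloro group. Left-hand side of each: a ketene, with C1 double-bonded to C3, C3 double-bonded to its oxygen and a methyl group also on C1, plus the carbonyl compound, a methylene carbon C9 double-bonded to O7. Right-hand side of each: one molecule, a beta-lactone, whose four-membered ring runs C1, C3, O7, C9. For both members, C1-C9 forms and C3-O7 forms, while C1-C3 drops to a single bond and C9-O7 drops to a single bond. Note for later: the changed group sits directly on C1, an atom whose bonds change. On the left that is a ketene carbon; on the right, a ring carbon bonded to C3 and C9.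

Reactants and products keep the structures optimised at B3LYP-D3(BJ)/def2-SVP, at whichever level their energy is computed; neither the kind of energy nor the medium changes: each number is an electronic reaction energy in the gas phase; two reaction energies within 1.0 kcal/mol of each other are too close to call; otherwise the more negative one is named as the lower; either member's reaction energy is a difference between the separate, relaxed molecules of the two sides: right-hand side less left-hand side.

At M06-2X/def2-TZVP the isopropyl member shows a reaction energy of -38.8 kcal/mol, the chloro member one of -42.0 kcal/mol; the difference comes to 3.2 kcal/mol, and the lower value belongs to the chloro member.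

At ωB97M-V/def2-TZVP the reaction energy of the isopropyl member is -40.3 kcal/mol and that of the chloro member -43.4 kcal/mol: a difference of 3.1 kcal/mol, and the chloro member lies lower.

Subtracting the isopropyl member's reaction energy from the chloro member's gives the energy of a formal exchange: the chloro member's reaction forwards, the isopropyl member's backwards.

The shifts from M06-2X/def2-TZVP to ωB97M-V/def2-TZVP are -1.5 kcal/mol (the isopropyl member) and -1.4 kcal/mol (the chloro member); the difference reads -3.2 kcal/mol at M06-2X/def2-TZVP and -3.1 kcal/mol at ωB97M-V/def2-TZVP and so changes by 0.1 kcal/mol.

For this class the count runs over 461 pairs, which draw on 357 reactions: this change of level shifts a reaction energy by 1.6 kcal/mol and the difference within a pair by 0.3 kcal/mol, median sizes; in eight pairs out of ten the difference changes by at most 0.5 kcal/mol; a lower member can be named at M06-2X/def2-TZVP in 388 pairs: at ωB97M-V/def2-TZVP the same member is lower in 384, the other in none, and the call is too close in 4; that count includes this pair.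

For one more pair from the class, take the difference as it stands at M06-2X/def2-TZVP and use that value at ωB97M-V/def2-TZVP: eight pairs out of ten stay within 0.5 kcal/mol; the lower member stays the lower in 384 of 388 pairs that can be ranked; the 0.3 kcal/mol of a difference compares with 1.6 kcal/mol for a reaction energy on its own: at least double; the 0.5 kcal/mol reflects how the differences scatter, not how accurate either level is.

Carried over unchanged, this pair's difference would be off by 0.1 kcal/mol, within the 0.5 kcal/mol allowed; and the chloro member keeps the lower reaction energy from M06-2X/def2-TZVP to ωB97M-V/def2-TZVP.

How often such an estimate holds was counted on some computed cases of the class; for further cases it may hold less often.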